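What does this step cost, `[CH2:7]=[S+:5][O-:3].CC(=O)c1ccc([C:2]#[CH:1])cc1>>CC(=O)c1ccc([C:2]2=[CH:1][CH2:7][S:5][O:3]2)cc1`, and what does its transition state look like?

The forecaster pictured a bent three-atom dipole meeting a triple bond. Let us put names to those two molecules. Partner A is `[CH2:7]=[S+:5][O-:3]`, which bears O3, S5 and C7, and partner B is `[CH:1]#[C:2]c1ccc(C(C)=O)cc1`, which bears C1 and C2. The step drawn here, read from left to right, is a 1,3-dipolar cycloaddition of a sulfine (a thiocarbonyl oxide) to an alkyne.

Now read the drawing atom by atom. C7 carries two hydrogens and is double-bonded to S5, and S5 carries O3. The formal positive charge stands on S5 and the negative one on O3. C1 carries one hydrogen, while C2 carries the aryl ring, and the para position of that ring holds an acetyl group. Two new bonds form, C7-C1 and O3-C2. The ring they close has five members: C1, C2, O3, S5 and C7. C7-S5 drops to a single bond, and C1-C2 drops to a double bond.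

The forecaster reasoned that the negative charge on O3 would spread through S5 toward C7 and make C7 the nucleophilic end. It reasoned that the para acetyl group would draw electron density out of the triple bond and give C1 the larger vacant-orbital coefficient. The carbon-carbon pairing should then dominate the approach. At the transition state C7-C1 should be clearly shorter than O3-C2. The ring closure was expected to release much energy, and the forecaster concluded that the transition state should come early with both forming bonds still long. For the barrier the forecaster reasoned that an electronic climb would be joined by the free-energy price of bringing two molecules together.

Now to the calculation, whose saddle point has a single imaginary frequency of 434i cm-1. You asked about its look, so we begin with the distances, one at a time. For the carbon-carbon contact, the optimised structure has C7-C1 at 2.06 Å at the transition state. The forecast of 2.20 Å for C7-C1 is 0.14 Å longer than the calculated value and counts as a hit. The carbon-oxygen contact comes with O3-C2 at 2.67 Å. The forecast of 2.50 Å for O3-C2 is 0.17 Å shorter than the calculated value. The finished ring gives you a yardstick: C7-C1 at 1.50 Å at the product end of the path and O3-C2 at 1.36 Å.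

The next question is how far each bond has come. By bond order is meant the Wiberg bond order in the IAO basis, by charge the IAO charge, at B3LYP-D3(BJ)/def2-SVP. Here the bond order of O3-C2 at the transition state, 0.15, is smaller than that of C7-C1, 0.41. Put as progress, C7-C1 has made 40% of its change in bond order at the transition state, and O3-C2 has made 14% of its change in bond order. The two forming bonds have made 27% of their change in bond order on average. The blind forecast that the transition state would be early holds: the saddle point is early.

Follow the atoms as they cross the saddle point: of the stretching of the two forming bonds in the imaginary mode, C7-C1 makes up 94%. Along the path C7-C1 changes before O3-C2.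

Next, look at the bonds already present in the two partners. The saddle point carries a bond order of 2.45 for C1-C2 at the transition state, beside a bond order of 1.34 for C7-S5 and a bond order of 1.22 for S5-O3.

How much charge crosses between the partners on the way up? Partner B has given up 0.04 e of charge at the transition state, and partner A has taken up 0.04 e of charge at the transition state. Among the frontier orbitals of the two partners, the gap from the HOMO of partner A to the LUMO of partner B at B3LYP-D3(BJ)/def2-SVP, 5.1 eV, is larger than the gap from the HOMO of partner B to the LUMO of partner A at B3LYP-D3(BJ)/def2-SVP, 4.5 eV.

That leaves the cost you asked about. What follows is free energy (harmonic, 1 M) at ωB97M-V/def2-TZVP on geometries from B3LYP-D3(BJ)/def2-SVP in the gas phase wherever nothing else is named, with each barrier counted from the separated molecules. Comparing the two ends of the step, the calculation has a -38.5 kcal/mol reaction energy in free energy (harmonic, 1 M) between the separate, relaxed molecules of the two sides at ωB97M-V/def2-TZVP//B3LYP-D3(BJ)/def2-SVP in the gas phase. The climb to the saddle point comes out as a 30.7 kcal/mol barrier in free energy (harmonic, 1 M) above the separated molecules at ωB97M-V/def2-TZVP//B3LYP-D3(BJ)/def2-SVP in the gas phase. The blind forecast of 29.0 kcal/mol for the barrier in free energy (harmonic, 1 M) above the separated molecules at ωB97M-V/def2-TZVP//B3LYP-D3(BJ)/def2-SVP in the gas phase lies 1.7 kcal/mol under the calculated value and counts as a hit.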